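The forecaster had the two drawn structures, the list of bonds that change, and the name of the method. It had no geometry, no energy and no bond order from the calculation. The starting material is `C/[CH:7]=[CH:2]\[C:4](=[O:1])[O:6]N`, an unsaturated ester whose ester oxygen O6 carries an amino group. The product is `C[C@H](C=C=O)ON`. With labels the step reads `C/[CH:7]=[CH:2]\[C:4](=[O:1])[O:6]N>>C[C@@H:7]([O:6]N)[CH:2]=[C:4]=[O:1]`.

Anyone can read the bookkeeping off the drawings. C4-O6 breaks. C7-O6 forms. O6 therefore moves from the carbonyl carbon C4 to the alkene carbon C7, which also bears the methyl group. C2-C7 drops to a single bond and C4-C2 rises to a double bond, so C2, C4 and O1 end up as a ketene. The atoms C4, C2, C7 and O6 close a ring of four atoms at the transition state.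

The forecaster reasoned that a shift through a four-membered ring should be costly. It reasoned that the starting ester should be stabilised by conjugation, and that the product would give this up for a ketene. The forecaster thought the methyl group on C7 would help by supporting positive charge there as O6 arrives. It thought the amino group would make O6 a better leaving group than a plain alkoxy oxygen, and that this should take something off the barrier. On geometry, the forecaster expected both bonds to O6 to be long and close to equal, with the forming one expected to be the longer. The forecaster judged that the transition state would be central.

Now to the calculated saddle point. The geometry of the four-membered ring shows lengths of 1.88 Å for C7-O6 and 1.65 Å for C4-O6 at the transition state. For reference, the calculation gives C4-O6 at 1.36 Å at the reactant end of the path, and C7-O6 at 1.42 Å at the product end of the path. The saddle point has a single imaginary frequency of 520i cm-1, and C7-O6 makes up 79% of the stretching of the two forming and breaking bonds in the imaginary mode.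

How far have the two bonds to O6 changed? A word on terms: by bond order is meant the Wiberg bond order in the IAO basis, by charge the IAO charge, at B3LYP-D3(BJ)/def2-SVP. The calculation gives C7-O6 with a bond order of 0.48 at the transition state and C4-O6 with a bond order of 0.59. In terms of progress, C7-O6 stands at 49% of its change in bond order, and C4-O6 stands at 44% of its change in bond order. The carbon skeleton shows C2-C7 with a bond order of 1.24 and C4-C2 with a bond order of 1.38. As for the sequence, along the path C7-O6 and C4-O6 change together, and along the path the bonds change in one stage.

The forecaster had spoken of charge on C7. The calculation gives C7 with a charge of -0.06 e at the reactant end of the path and then C7 with a charge of 0.12 e at the transition state. For the migrating oxygen it gives O6 with a charge of -0.26 e at the reactant end of the path and O6 with a charge of -0.27 e at the transition state.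

Then the energies, and the convention comes with them: what follows is electronic energy at M06-2X/def2-TZVP on geometries from B3LYP-D3(BJ)/def2-SVP in the gas phase wherever nothing else is named, with each barrier counted from the minimum at the reactant end of the path. The calculation gives a barrier of 60.5 kcal/mol in electronic energy above the minimum at the reactant end of the path at M06-2X/def2-TZVP//B3LYP-D3(BJ)/def2-SVP in the gas phase. For the step as a whole it gives a reaction energy of 20.1 kcal/mol in electronic energy between the minima at the two ends of the path at M06-2X/def2-TZVP//B3LYP-D3(BJ)/def2-SVP in the gas phase.

That leaves the four guesses, one at a time. On the cost of the step: the blind forecast of 46.0 kcal/mol for the barrier in electronic energy above the minimum at the reactant end of the path at M06-2X/def2-TZVP//B3LYP-D3(BJ)/def2-SVP in the gas phase came out 14.5 kcal/mol too low. On the new bond to C7: the blind forecast of 2.02 Å for C7-O6 at the transition state came out 0.14 Å too long, which counts as a hit. On the bond to the carbonyl carbon: the forecast of 1.92 Å for C4-O6 came out 0.27 Å too long. On where the saddle point lies along the path: the blind forecast that the transition state would be central holds: the transition state is central.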